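Which groups sit on or next to the reacting atoms of `COC(=O)[C:2](/[CH:1]=[N:4]/c1c(F)c(F)c(F)c(F)c1F)=[N+:3]=[N-:9]>>COC(=O)[c:2]1[cH:1][n:4](-c2c(F)c(F)c(F)c(F)c2F)[n:9][n:3]1`? C2 carries the methyl ester group and the diazo group, whose nitrogens are N3 and N9, with N9 at the terminal position. C1 carries one hydrogen. N4 carries the pentafluorophenyl ring, with its five fluorine atoms.

As drawn, from left to right, this step is a ring closure of an alpha-diazoimine to a 1,2,3-triazole.

What is the molecule on the left? It is open-chained apart from the pentafluorophenyl ring, and its reacting atoms run in the order N9, N3, C2, C1, N4. The double bond between C1 and N4 makes up the imine. Formal charges stand on two of the atoms: plus on N3 and minus on N9, and the molecule as a whole is neutral.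

What is the molecule on the right? It has the same atoms as the one on the left. Its new ring is five-membered and holds three adjacent nitrogens and two carbons. It is drawn with no formal charges.

Which bonds are new, and which are gone? N4-N9 forms, joining the two ends of the chain, and this closes the ring. Written with alternating bonds, the ring shows a change at three more positions: N4-C1 drops to a single bond, C1-C2 rises to a double bond, and C2-N3 drops to a single bond.

In this class one molecule becomes another; both reaction energies are differences between the reactant and the product, each at its lowest located minimum, product side less reactant side; geometries, harmonic frequencies and energies are all computed at B3LYP-D3(BJ)/def2-SVP in the gas phase.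

For this step the calculation gives a reaction energy of -8.0 kcal/mol in electronic energy and of -6.3 kcal/mol with zero-point energy: its correction is +1.7 kcal/mol.

Zero-point energy is what vibrations hold even at absolute zero; as many molecules leave as entered, and what changes is how stiff the vibrations are.

Over 14,077 computed steps of every class in which one molecule becomes another (up to 26 non-hydrogen atoms), the correction has a median of 0.0 kcal/mol, and four in five lie between -0.9 kcal/mol and +1.8 kcal/mol; a step of an unknown class can go by its electronic reaction energy alone, give or take 1.8 kcal/mol.

Among 92 counted steps of this class the median correction is +2.1 kcal/mol; +1.8 kcal/mol to +2.5 kcal/mol holds four in five; the step told here stands under that range.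

The reaction energy with zero-point energy of a further step of this class is estimated by its electronic reaction energy plus 2.1 kcal/mol, the margin being 0.4 kcal/mol, as far as that range reaches from the median; such a margin covers the correction alone and says nothing of how accurate either reaction energy is.

This step by the coarser rule: -8.0 kcal/mol unchanged, against -6.3 kcal/mol from the calculation, a gap of 1.7 kcal/mol, inside that rule's margin of 1.8 kcal/mol.

By the class's median, -8.0 kcal/mol plus 2.1 kcal/mol, the estimate for this step is -5.9 kcal/mol: a gap of 0.4 kcal/mol to the computed -6.3 kcal/mol, inside the class's margin of 0.4 kcal/mol; on this step the class's rule is the closer of the two; since the class's margin is the longer side of the class's range, a step beyond the end nearer the median can still lie inside that margin.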